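The groups at the reacting atoms can be read straight off the drawing: `Brc1ccc([C@@H:10]2[CH2:2][C@H:5]3[CH:3]=[CH:11][C@@H:1]2[CH:7]=[CH:8]3)cc1>>Brc1ccc([CH:10]=[CH2:2])cc1.[cH:5]1[cH:3][cH:11][cH:1][cH:7][cH:8]1`. As drawn, from left to right, this step is a retro-Diels-Alder loss of an alkene from a bicyclooctadiene to an arene.

C10 carries the para-bromophenyl ring and one hydrogen. Its neighbour C2 is a plain methylene with two hydrogens and no other group. The bromine stands para to C10 on the aryl ring and is bonded to none of the reacting atoms. C1 and C5 are the two bridgeheads, and each bears one hydrogen. C1 is bonded to C10, C11 and C7, while C5 is bonded to C2, C3 and C8. Three two-carbon bridges span these bridgeheads: the saturated C10-C2 bridge, the bridge with the double bond between C3 and C11, and the bridge with the double bond between C7 and C8. Each of those four alkene carbons bears one hydrogen and nothing else. The aryl ring on C10 is the one substituent on the bicyclic frame, so the two ends of the saturated bridge differ: C1-C10 ends at the aryl-bearing carbon, and C5-C2 ends at the methylene.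

Two bonds break in this step, C5-C2 and C1-C10, and these are the two single bonds that tie the saturated bridge to the bridgeheads. No bond to hydrogen or to bromine changes. C10-C2 rises to a double bond, which gives the vinyl group of para-bromostyrene, `[CH2:2]=[CH:10]c1ccc(Br)cc1`, with a methylene end at C2. The six carbons C5, C3, C11, C1, C7 and C8 now make up the ring of benzene, `c1ccccc1`, each bearing one hydrogen.

Both barriers count from the reactant at its lowest located minimum, at B3LYP-D3(BJ)/def2-SVP in the gas phase, with geometries and harmonic frequencies of that level; in this class one molecule passes through the saddle point. Zero-point energy is what a molecule's vibrations keep at absolute zero; a barrier takes in its change from starting point to saddle point. A correction of -2.5 kcal/mol leads from 23.3 kcal/mol in electronic energy to 20.8 kcal/mol with zero-point energy. 113 reactions counted for the class: a median correction of -2.7 kcal/mol, four in five between -3.0 kcal/mol and -2.5 kcal/mol. What to try on a further reaction of the class: take off 2.7 kcal/mol, allow a margin of 0.3 kcal/mol; at least four cases in five stayed inside that. 23.3 kcal/mol less 2.7 kcal/mol leaves 20.6 kcal/mol; computed: 20.8 kcal/mol; the gap, 0.2 kcal/mol, lies inside the margin.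

How often such an estimate holds was counted on some computed cases of the class; for further cases it may hold less often.

This step's electronic barrier is better taken from ωB97M-V/def2-TZVP, which on the same geometries gives 31.7 kcal/mol.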